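`c1(cc2nc[cH:8][c:9](-[n:1]3[c:2]([CH3:3])c(n[n:5]3)C(=O)Nc3ccccc3)[c:6]2[cH:7]c1)Cl`

I start with the rings. A triazole ring bears a methyl group on C2 and, on its other carbon, an amide whose nitrogen holds a phenyl ring. Its nitrogen N1 is bonded directly to C9 of a quinoline, and the far ring of that quinoline carries a chlorine. Here is the drawing: `c1(cc2nc[cH:8][c:9](-[n:1]3[c:2]([CH3:3])c(n[n:5]3)C(=O)Nc3ccccc3)[c:6]2[cH:7]c1)Cl`. The moving part is N1-C9, the single bond that joins the triazole to the quinoline. I watch that bond and nothing else.

The step is the passage of two joined aromatic rings through a common plane. I label what I see. Around N1-C9, N5 is bare, C2 bears a methyl group, C8 bears a hydrogen and C6 belongs to a fused ring. A neural network potential named OrbMol v2 produced geometries and energies. Going through the plane brings C2 past C8 and N5 past C6. Only this passage was computed, not the one that brings C2 past C6. I set the forecast down before any energy.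

The forecaster looked at the flat form first and judged that the methyl on C2 pressed against H8 in a true clash, eased by the wide exterior angles of the triazole ring. It took the meeting of N5 with the peri hydrogen H7 as mild, perhaps even slightly attractive, as a hydrogen near a lone pair cost little. It noted that this path avoided the worst pairing, methyl against the peri hydrogen. It judged conjugation between the electron-poor quinoline and the triazole nitrogen too weak to offset the crowding, and it placed the minimum strongly twisted, near perpendicular but tilted a little off by the asymmetry. It saw the barrier as the price of flattening, with the methyl clash and some strain at the peri position, partly relieved by bond-angle bending, and it settled on a middling value. It dismissed the chlorine and the anilide as too remote to contribute.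

Now the calculation speaks. I take the geometry first. The angle between the two ring planes moves from about 60° through 0° at the transition state to about 60°. On the twist at the start the forecaster said 75°, which is about 15° too wide. The torsion angle C2-N1-C9-C6 is 180° at the saddle. H3 belongs to the methyl group on C2, H8 sits on C8, and H7 sits on the ring carbon beside C6. At the transition state, where C2 meets C8, H3···H8 is down to 2.02 Å. Where N5 passes C6, N5···H7 closes to 2.09 Å at the transition state. I check the frame around the bond. The angle N5-N1-C9 keeps the value 120° from start to end. At the transition state N1-C9 is 1.43 Å; it is 1.42 Å at the start and 1.42 Å at the end. The potential was built to copy ωB97M-V/def2-TZVPD. Now the energy, and I keep the scales apart. The zero is the starting minimum, with gas-phase electronic energy, unless noted. I read off a 7.8 kcal/mol barrier in electronic energy. One initial conformer stands behind the barrier. For the barrier in electronic energy the forecast was 8.0 kcal/mol, 0.2 kcal/mol too high. I write down 9.6 kcal/mol as the free energy of activation at 298 K (low modes after Grimme) as well. I finish with the two ends of the path. The end lies at 0.0 kcal/mol in electronic energy against the start, which counts as level. In free energy at 298 K, the end minus the start is -0.1 kcal/mol.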